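How can one saddle point have several barriers, and which number is "the barrier" of this step?

Take the bonds to be made and broken, and read them off the drawing: `F[C:9](=[CH2:4])[CH2:3][CH2:8][C:2](c1ccccc1)=[CH2:1]>>F[C:9]([CH2:4][CH2:1][C:2](c1ccccc1)=[CH2:8])=[CH2:3]`. C4-C1 forms, joining the two methylene ends, and C3-C8 breaks. C9-C3 rises to a double bond and C8-C2 rises to a double bond, while C4-C9 drops to a single bond and C2-C1 drops to a single bond. C9 carries the fluorine and C2 carries the phenyl ring on both sides of the arrow. The reacting atoms form a ring of six atoms, a chair at the saddle point. The step drawn here, read from left to right, is a Cope rearrangement. The molecules on the two sides of this step are the same, though atoms have changed places: the step is degenerate.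

Now the questions. How high does the saddle point stand above the reactant? How does that height move from one kind of energy to the next? What do other levels give on the same geometries, and what does a continuum medium do to it? Where does the path end?

To begin, what follows is electronic energy at ωB97M-V/def2-TZVP on geometries from B3LYP-D3(BJ)/def2-SVP in the gas phase, with each barrier counted from the reactant at its lowest located minimum, wherever nothing else is named. On that footing, the calculation finds a 37.8 kcal/mol barrier in electronic energy above the reactant at its lowest located minimum at ωB97M-V/def2-TZVP//B3LYP-D3(BJ)/def2-SVP in the gas phase.

Now walk through the kinds of energy. With zero-point energy included, the saddle point stands at a 37.6 kcal/mol barrier in electronic energy with zero-point energy above the reactant at its lowest located minimum at ωB97M-V/def2-TZVP//B3LYP-D3(BJ)/def2-SVP in the gas phase. Enthalpy gives a 36.9 kcal/mol barrier in enthalpy above the reactant at its lowest located minimum at ωB97M-V/def2-TZVP//B3LYP-D3(BJ)/def2-SVP in the gas phase. Harmonic free energy gives a 39.2 kcal/mol barrier in free energy (harmonic, 1 atm) above the reactant at its lowest located minimum at ωB97M-V/def2-TZVP//B3LYP-D3(BJ)/def2-SVP in the gas phase.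

The treatment of low modes after Grimme gives each vibration an entropy between that of a harmonic oscillator and that of a free rotor, closer to the rotor the softer the vibration, while zero-point energy and enthalpy stay harmonic. With that treatment, the saddle point stands at a 38.5 kcal/mol barrier in free energy (low modes after Grimme, 1 atm) above the reactant at its lowest located minimum at ωB97M-V/def2-TZVP//B3LYP-D3(BJ)/def2-SVP in the gas phase.

The standard state comes next. On the molar standard state, harmonic free energy gives a 39.2 kcal/mol barrier in free energy (harmonic, 1 M) above the reactant at its lowest located minimum at ωB97M-V/def2-TZVP//B3LYP-D3(BJ)/def2-SVP in the gas phase. The low-mode treatment on the same standard state gives a 38.5 kcal/mol barrier in free energy (low modes after Grimme, 1 M) above the reactant at its lowest located minimum at ωB97M-V/def2-TZVP//B3LYP-D3(BJ)/def2-SVP in the gas phase.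

Next, keep the geometries and change the level. One set of structures, the saddle point and the minima on both sides as optimised at B3LYP-D3(BJ)/def2-SVP, gives a barrier in electronic energy above the reactant at its lowest located minimum in the gas phase of 30.8 kcal/mol at B3LYP-D3(BJ)/def2-SVP, 35.4 kcal/mol at M06-2X/def2-TZVP, 28.7 kcal/mol at PBE0-D3(BJ)/def2-SVP and 37.8 kcal/mol at ωB97M-V/def2-TZVP. Each of the two other functionals can also be set against the geometry's own level. Set against B3LYP-D3(BJ)/def2-SVP, M06-2X/def2-TZVP//B3LYP-D3(BJ)/def2-SVP raises the barrier, counted from the reactant at its lowest located minimum, by 4.6 kcal/mol; both barriers are in electronic energy in the gas phase. Set against B3LYP-D3(BJ)/def2-SVP, PBE0-D3(BJ)/def2-SVP//B3LYP-D3(BJ)/def2-SVP lowers the barrier, counted from the reactant at its lowest located minimum, by 2.1 kcal/mol; both barriers are in electronic energy in the gas phase.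

Two solvents, each under two continuum models, come last. For the first solvent, at B3LYP-D3(BJ)/def2-SVP, in electronic energy, a conductor-like polarizable continuum model of acetonitrile in place of the gas phase moves the barrier, counted from the reactant at its lowest located minimum, by 0.4 kcal/mol: the two values count as about the same. Turning to its other model, at B3LYP-D3(BJ)/def2-SVP, in electronic energy, the SMD (solvation model based on density) continuum model of acetonitrile in place of the gas phase lowers the barrier, counted from the reactant at its lowest located minimum, by 1.8 kcal/mol. For the second solvent, at B3LYP-D3(BJ)/def2-SVP, in electronic energy, a conductor-like polarizable continuum model of toluene in place of the gas phase moves the barrier, counted from the reactant at its lowest located minimum, by 0.2 kcal/mol: the two values count as about the same. Turning again to the other model, at B3LYP-D3(BJ)/def2-SVP, in electronic energy, the SMD (solvation model based on density) continuum model of toluene in place of the gas phase lowers the barrier, counted from the reactant at its lowest located minimum, by 1.5 kcal/mol.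

That leaves the end of the path. The step shows a reaction energy of 0.0 kcal/mol in electronic energy between the minima at the two ends of the path at B3LYP-D3(BJ)/def2-SVP in the gas phase. It also shows a reaction energy of 0.0 kcal/mol in electronic energy between the minima at the two ends of the path at ωB97M-V/def2-TZVP//B3LYP-D3(BJ)/def2-SVP in the gas phase.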